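`CCC[CH2:5][OH:3].FC(F)[C:8](C(F)(F)F)=[O:7]>>CCC[CH:5]=[O:3].FC(F)[C@H:8](C(F)(F)F)[OH:7]`

`CCC[CH2:5][OH:3].FC(F)(F)[C:8](C1CC1)=[O:7]>>CCC[CH:5]=[O:3].FC(F)(F)[C@H:8](C1CC1)[OH:7]`

Read from left to right, both reactions drawn here are of one class: each is an uncatalysed transfer of two hydrogens from an alcohol to a carbonyl group.

Both the difluoromethyl member and the cyclopropyl member start from the same primary alcohol, butanol, an unbranched chain of four carbons. Its end carbon, C5, bears O3 and the hydrogen H5, and O3 bears the hydrogen H3. The partner in each member is a ketone with the carbonyl carbon C8, double-bonded to O7, and a trifluoromethyl group on C8. In both members H5 passes from C5 to C8 and H3 passes from O3 to O7: H5-C8 and H3-O7 form, H5-C5 and O3-H3 break. C5-O3 rises to a double bond and C8-O7 drops to a single bond. The one group that is changed is the second substituent on C8: a difluoromethyl group in the difluoromethyl member, a three-membered cyclopropyl ring in the cyclopropyl member. It sits directly on C8, an atom that gains a bond, and bonds inside it neither form nor break. The alcohol ends as butanal in both members, with C5 as its aldehyde carbon. The ketone ends as a secondary alcohol, whose C8 carries the former H5, O7 with the former H3, the trifluoromethyl group and the changed group.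

Electronic energy and the gas phase apply to every barrier here; the zero of both barriers is the separated molecules; a gap is called only where it is larger than 1.0 kcal/mol; each structure is the one optimised at B3LYP-D3(BJ)/def2-SVP, whatever the level of its energy.

At B3LYP/def2-SVP the calculation gives 14.6 kcal/mol for the difluoromethyl member and 22.8 kcal/mol for the cyclopropyl member: the difluoromethyl member has the lower barrier, by 8.2 kcal/mol.

At B3LYP-D3(BJ)/def2-SVP one finds a barrier of 8.4 kcal/mol for the difluoromethyl member and of 16.9 kcal/mol for the cyclopropyl member, a gap of 8.5 kcal/mol with the difluoromethyl member as the lower.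

From B3LYP/def2-SVP to B3LYP-D3(BJ)/def2-SVP the difluoromethyl member's barrier moves by -6.2 kcal/mol and the cyclopropyl member's by -5.9 kcal/mol; the gap between the two, counted as the cyclopropyl member's barrier less the difluoromethyl member's, changes from +8.2 kcal/mol to +8.5 kcal/mol, by 0.3 kcal/mol.

Taking the counted pairs of the class together, 271 pairs of 267 reactions, 5.4 kcal/mol is the median size of a barrier's move and 0.6 kcal/mol that of a gap's; eight of ten gaps move by 1.1 kcal/mol or less; taken over the 164 pairs whose gap is called at B3LYP/def2-SVP: the same order at B3LYP-D3(BJ)/def2-SVP in 131, the other order in none, too close to call in 33; this pair is one of those counted.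

Turning to a further pair of the class, the gap at B3LYP-D3(BJ)/def2-SVP is estimated as the gap at B3LYP/def2-SVP, plus or minus 1.1 kcal/mol in eight cases of ten; against a gap's 0.6 kcal/mol, a barrier's own median move is 5.4 kcal/mol: twice as much or more; how true either level is lies outside these numbers.

This pair's own move of the gap, 0.3 kcal/mol, lies within the 1.1 kcal/mol that covers eight cases of ten; the order of the two holds, with the difluoromethyl member the lower at B3LYP/def2-SVP as at B3LYP-D3(BJ)/def2-SVP.

How often such an estimate holds was counted on some computed cases of the class; for further cases it may hold less often.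

B3LYP-D3(BJ)/def2-SVP puts the barriers too low: on the same geometries ωB97M-V/def2-TZVP gives 18.6 kcal/mol for the difluoromethyl member and 26.1 kcal/mol for the cyclopropyl member.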